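Take a look at this step with me: `CC(C)=C(O)C[C-:2]=[NH2+:3].[H][H]>>CC(C)=C(O)C[CH2:2][NH2:3]`. The forecaster reasoned that a negative carbon doubly bonded to a protonated nitrogen was simply the charged drawing of a singlet aminocarbene. It pictured a divalent carbon with an empty orbital filled from the nitrogen lone pair and an in-plane lone pair ready to act as a nucleophile. The forecaster concluded that the step would be a carbene insertion into the hydrogen molecule.

Now read the drawing for yourself. Both hydrogens end up on C2, so C2-Ha and C2-Hb form, Ha-Hb breaks and C2-N3 drops to a single bond. The rest of the chain, with its two methyl groups and its hydroxyl-bearing double bond, stays as drawn on both sides.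

How would the hydrogen molecule come in? The forecaster reasoned that its bond would present itself to the vacant orbital on C2. The forecaster expected that Hb would be drawn in close while the carbon lone pair pushed density into the antibonding orbital, and that Ha would swing in later. How hard should that be? The forecaster reasoned that the nitrogen lone pair would already occupy the empty orbital and weaken the electrophilic stage. It judged that this carbene would be more reluctant to insert than an unsubstituted or alkyl carbene. The forecaster expected a central transition state, with the hydrogen-hydrogen bond stretched but unbroken. The carbon bond to Hb should already be short, and the bond to Ha should still be long.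

Now turn to the calculation. To keep the names straight, partner A is `CC(C)=C(O)C[C-:2]=[NH2+:3]`, which bears C2 and N3, and partner B is `[H][H]`, which bears Hb and Ha.

How far is the hydrogen molecule stretched? The optimised structures have Ha-Hb at 0.77 Å at the reactant end of the path and Ha-Hb at 1.08 Å at the transition state. What about the two new bonds to C2? The saddle point has C2-Ha at 1.21 Å. The forecast of 1.68 Å for C2-Ha came out 0.47 Å too long. On the other hydrogen, the same structure has C2-Hb at 1.94 Å. The forecast of 1.32 Å for C2-Hb came out 0.62 Å too short. For scale, the path ends with C2-Ha at 1.10 Å at the product end of the path and C2-Hb at 1.11 Å.

Lengths are one measure, and you also want to know how far each bond has come in electronic terms. The bond orders are of Wiberg's kind, in the IAO basis and the charges are IAO charges, at B3LYP-D3(BJ)/def2-SVP. The saddle point carries a bond order of 0.65 for C2-Ha at the transition state, a bond order of 0.46 for C2-Hb and a bond order of 0.30 for Ha-Hb. On the nitrogen side you find a bond order of 1.42 for C2-N3. Put as progress, C2-Ha stands at 67% of its change in bond order, and C2-Hb stands at 48% of its change in bond order. Ha-Hb stands at 69% of its change in bond order. The three forming and breaking bonds have made 61% of their change in bond order on average. And the path as a whole? Along the path the bonds change in one stage. The blind forecast that the transition state would be central does not hold: the saddle point is late.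

Where does the charge go? On one hydrogen, compare a charge of -0.05 e on Hb at the reactant end of the path with a charge of -0.23 e on Hb at the transition state. On the other, compare a charge of 0.02 e on Ha at the reactant end of the path with a charge of 0.15 e on Ha at the transition state. On the carbon, compare a charge of -0.15 e on C2 at the reactant end of the path with a charge of -0.07 e on C2 at the transition state. Counted by molecule, partner A has given up 0.08 e of charge at the transition state, and partner B has taken up 0.08 e of charge at the transition state.

Now for the energies. Barriers are counted from the separated molecules; unless something else is named they are given in electronic energy, in the gas phase, at M06-2X/def2-TZVP//B3LYP-D3(BJ)/def2-SVP. What does it cost to bend the two partners into shape? The electronic distortion energy of partner B at B3LYP-D3(BJ)/def2-SVP in the gas phase, 22.9 kcal/mol, is larger than that of partner A, 2.9 kcal/mol. How does that bill settle once the partners meet? The 2.9 kcal/mol of electronic energy to distort partner A, the 22.9 kcal/mol of electronic energy to distort partner B and the electronic interaction energy of -12.5 kcal/mol between them add up to the barrier of 13.3 kcal/mol in electronic energy above the separated molecules at B3LYP-D3(BJ)/def2-SVP in the gas phase. Which way do the frontier orbitals pair up? The gap from the HOMO of partner A to the LUMO of partner B at B3LYP-D3(BJ)/def2-SVP, 6.8 eV, is smaller than the gap from the HOMO of partner B to the LUMO of partner A at B3LYP-D3(BJ)/def2-SVP, 11.7 eV.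

That leaves the height of the whole climb. The barrier in electronic energy above the separated molecules in the gas phase, always with the saddle point and the minima on both sides as optimised at B3LYP-D3(BJ)/def2-SVP, comes to 13.3 kcal/mol at B3LYP-D3(BJ)/def2-SVP, 21.6 kcal/mol at ωB97M-V/def2-TZVP and 22.8 kcal/mol at M06-2X/def2-TZVP. The blind forecast of 24.0 kcal/mol for the barrier in electronic energy above the separated molecules at M06-2X/def2-TZVP//B3LYP-D3(BJ)/def2-SVP in the gas phase came out 1.2 kcal/mol too high, which counts as a hit.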